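Take the structures as drawn and trust nothing else yet: `C1CC1[C:2]#[N+:7][O-:9].C1CC[C:5](=[S:1])C1>>C1CC[C:5]2(C1)[O:9][N:7]=[C:2](C1CC1)[S:1]2`. In the cyclopropyl member, `C1CC1[C:2]#[N+:7][O-:9]` carries a three-membered carbon ring on C2. In the methyl member, `C[C:2]#[N+:7][O-:9]` carries a methyl group on that same atom. N7 stands next to C2 in both, and O9 is bonded to N7. Both molecules meet `C1CC[C:5](=[S:1])C1`, where S1 is double-bonded to C5 and C5 belongs to a five-membered carbon ring.

Which bonds have to change? C2-S1 forms and O9-C5 forms, closing a ring of five atoms in the product `C1CC[C:5]2(C1)[O:9][N:7]=[C:2](C1CC1)[S:1]2`: C2, N7, O9, C5 and S1. S1-C5 drops to a single bond, and C2-N7 drops from a triple to a double bond. The one thing varied stands directly on C2, an atom that gains a bond. Nothing drawn at O9 or C5 differs between the members.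

What, then, has to be known? Does a change at C2 reach the barrier at all? If it does, in which direction, and by how much? Does it leave a mark on the transition state, on C2-S1 above all? None of this can be read off a drawing.

An energy needs its terms stated: what follows is electronic energy at ωB97M-V/def2-TZVP on geometries from B3LYP-D3(BJ)/def2-SVP in the gas phase, with each barrier counted from the separated molecules, wherever nothing else is named. In the calculation, going from the cyclopropyl member to the methyl member raises the barrier in electronic energy above the separated molecules at ωB97M-V/def2-TZVP//B3LYP-D3(BJ)/def2-SVP in the gas phase by 1.1 kcal/mol, from 2.9 kcal/mol to 4.0 kcal/mol.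

A barrier is one figure, and a sceptic wants to see the structures behind it. The bond to ask about is C2-S1, on the atom that carries the group, and beside it O9-C5. Comparing them calls for a stated measure: charges are IAO charges and bond orders are Wiberg bond orders in the IAO basis, at B3LYP-D3(BJ)/def2-SVP. Has C2-S1 come further than O9-C5 in the cyclopropyl member? At the transition state of the cyclopropyl member, C2-S1 and O9-C5 are about equally far along.

What of the two members side by side, in bond progress, in the charges on the reacting atoms, in how evenly the new bonds grow? The two members are about the same in the mean share of their change in bond order that the two forming bonds have made, the charge on C2, the charge on O9, the charge on S1, the charge on C5 and the synchronicity, all at the transition state. And where on the path do the saddle points stand? The transition state is early in both members.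

Where does each step end? The cyclopropyl member shows a reaction energy for the cyclopropyl member of -47.1 kcal/mol in electronic energy between the separate, relaxed molecules of the two sides at ωB97M-V/def2-TZVP//B3LYP-D3(BJ)/def2-SVP in the gas phase. The methyl member shows a reaction energy for the methyl member of -46.1 kcal/mol in electronic energy between the separate, relaxed molecules of the two sides at ωB97M-V/def2-TZVP//B3LYP-D3(BJ)/def2-SVP in the gas phase.

One last question remains: how does the pair stand at the level of the geometries? The barrier in electronic energy above the separated molecules at B3LYP-D3(BJ)/def2-SVP in the gas phase for the methyl member, 0.1 kcal/mol, is higher than that for the cyclopropyl member, -1.6 kcal/mol.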